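Reading the drawing group by group at the reacting atoms, with nothing else in hand yet: `CO[C:2](=[O:5])[CH-:3][N+:4]#[C:1]c1ccc(C(F)(F)F)cc1>>CO[c:2]1[o:5][c:1](-c2ccc(C(F)(F)F)cc2)[n:4][cH:3]1`. The step drawn here, read from left to right, is a ring closure of a C-acyl nitrile ylide to an oxazole. The reactant is one open chain, and its atoms run C1, N4, C3, C2, O5. At one end, C1 carries a phenyl ring with a trifluoromethyl group para to the point of attachment, and C1 has a triple bond to N4. N4 carries the formal plus charge and has two neighbours, C1 and C3. Next door, C3 carries the formal minus charge and one hydrogen. C2 is the carbonyl carbon of a methyl ester: it is singly bonded to C3 and to the methoxy oxygen, and doubly bonded to O5. O5 is the carbonyl oxygen, bonded to C2 alone, and it makes up the other end of the chain.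

One molecule, no partner: both ends of the new bond belong to the same chain. C1-O5 forms, joining the two ends of the chain into a five-membered ring. C2-O5 drops to a single bond. C3-C2 rises to a double bond. C1-N4 drops from triple to double. No bond breaks as drawn. The product is neutral, with neither formal charge left: O5 now bridges C1 and C2, C1 bears the aryl group, C2 the methoxy group, and C3 its one hydrogen.

B3LYP-D3(BJ)/def2-SVP for energies, geometries and harmonic frequencies alike, an ideal gas at 298.15 K and 1 atm; in this class one molecule passes through the saddle point, and barriers count from the reactant at its lowest located minimum. A free energy of activation holds more than the electronic barrier: the changes in zero-point energy and thermal enthalpy, and the entropy change times minus the temperature. This step's correction, +0.2 kcal/mol, is the barrier in free energy, 6.2 kcal/mol, less the electronic barrier, 6.0 kcal/mol. Taken alone the entropy term amounts to +1.0 kcal/mol; with one molecule, translation is kept and rotation nearly so, and what changes is vibration. The corrections of 54 counted steps of the class have a median of +0.9 kcal/mol; four fifths lie from 0.0 kcal/mol to +1.6 kcal/mol; the step told here lies inside that range. On a further step of the class add 0.9 kcal/mol to the electronic barrier and keep a margin of 0.9 kcal/mol: that held in at least four of five counted steps. On this step the rule predicts 6.9 kcal/mol, the calculation finds 6.2 kcal/mol, 0.7 kcal/mol away, inside the margin.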